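`C[C:7](C)=[C:8]=O.CC(=O)[C:5]#[CH:1]`

Two bonds have to be made, C7-C5 and C8-C1, and the reaction as drawn shows the atoms they join: `C[C:7](C)=[C:8]=O.CC(=O)[C:5]#[CH:1]>>CC(=O)[C:5]1=[CH:1][C:8](=O)[C:7]1(C)C`.

The step drawn here, read from left to right, is a [2+2] cycloaddition of a ketene with an alkyne to a cyclobutenone.

What are the two molecules on the left? One is the ketene `C[C:7](C)=[C:8]=O`, a chain of C7, C8 and oxygen held by two adjacent double bonds. The other is the alkyne `[CH:1]#[C:5]C(C)=O`, whose triple bond joins C1 and C5.

What stands on the right? The product `CC(=O)[C:5]1=[CH:1][C:8](=O)[C:7]1(C)C` is a cyclobutenone, with a ring of four carbons: C5, C1, C8 and C7, in that sequence. C7-C5 closes one side of this ring, and C8-C1 closes the opposite side.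

What is gone? No atom parts from a partner it had on the left. C7-C8 drops to a single bond. C1-C5, triple in the alkyne, is a double bond in the ring.

What sits at the four reacting carbons? C7 carries two methyl groups, and C8 carries the oxygen as a ring carbonyl. C1 bears one hydrogen, and C5 bears an acetyl group.

A reaction energy is the difference between the separate, relaxed molecules of the two sides; all energies are electronic energies in the gas phase; one set of geometries, optimised at B3LYP-D3(BJ)/def2-SVP, serves both levels.

This step's reaction energy reads -42.8 kcal/mol at M06-2X/def2-TZVP and -46.4 kcal/mol at ωB97M-V/def2-TZVP; that is a shift of -3.6 kcal/mol.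

Within the class, over 76 counted steps, shifts run from -4.7 kcal/mol to -2.7 kcal/mol in eight cases of ten, with a median of -3.7 kcal/mol; among those counted, this step lies inside that span.

On a further step of the class, take 3.7 kcal/mol off the value at M06-2X/def2-TZVP, and the result estimates its reaction energy at ωB97M-V/def2-TZVP, with a margin of 1.0 kcal/mol, that span's farthest reach from its median; what the margin covers is the shift's spread among the counted steps, not the error of either level.

On this step: -42.8 kcal/mol less 3.7 kcal/mol gives -46.5 kcal/mol; the value computed at ωB97M-V/def2-TZVP is -46.4 kcal/mol, 0.1 kcal/mol away, inside the margin.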